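Put yourself where the forecaster stood. It could see the two structures and which bonds change, and it could see no number from the calculation. You start from the same place, so read the reaction as drawn: `[CH3:4][OH:6].C1COC([C:7](C2CC2)=[O:1])O1>>[CH2:4]=[O:6].C1COC([C@H:7](C2CC2)[OH:1])O1`.

The step drawn here, read from left to right, is an uncatalysed transfer of two hydrogens from an alcohol to a carbonyl group.

Partner A is `[CH3:4][OH:6]`, which bears H4, C4, H6 and O6, and partner B is `[O:1]=[C:7](C1CC1)C1OCCO1`, which bears O1 and C7. Partner B carries a three-membered ring and a five-membered ring with two oxygens, on either side of its carbonyl group. What must happen on the drawing? H4 leaves C4 and lands on C7, while H6 leaves O6 and lands on O1. H4-C7 and H6-O1 form, and H4-C4 and O6-H6 break. C4-O6 gains double-bond character, and C7-O1 drops to a single bond.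

How high should the climb be? The forecaster pictured the two transfers as coupled in one cyclic arrangement. The forecaster reasoned that no metal or acid would assist, so it judged that the transferring hydrogens alone would have to polarise both partners. It expected the barrier above the complex to pay for that burden. The forecaster reasoned that the two rings would make the ketone less eager to accept a hydride, and it expected them to nudge the barrier upward.

And what should the saddle point look like? The forecaster pictured H4 moving between two carbons and expected a nearly symmetric transition state. It expected H4-C4 and H4-C7 to be stretched to nearly the same length, with the breaking bond very slightly the shorter. The forecaster concluded that the transition state would be central.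

Now you can open the calculation. Energies are given in enthalpy at PBE0-D3(BJ)/def2-TZVP//B3LYP-D3(BJ)/def2-SVP in the gas phase, unless something else is named, and a barrier is counted from the complex of the two partners. For this step the calculation gives a 24.4 kcal/mol barrier in enthalpy above the complex of the two partners at PBE0-D3(BJ)/def2-TZVP//B3LYP-D3(BJ)/def2-SVP in the gas phase. The blind forecast of 40.0 kcal/mol for the barrier in enthalpy above the complex of the two partners at PBE0-D3(BJ)/def2-TZVP//B3LYP-D3(BJ)/def2-SVP in the gas phase lies 15.6 kcal/mol over the calculated value.

What sort of point sits at the top of that climb? The optimised structure has a single imaginary frequency of 1445i cm-1, and the path has a single stage.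

Which way does charge run between the partners? For the frontier orbitals, the gap from the HOMO of partner B to the LUMO of partner A at B3LYP-D3(BJ)/def2-SVP, 7.9 eV, is larger than the gap from the HOMO of partner A to the LUMO of partner B at B3LYP-D3(BJ)/def2-SVP, 6.4 eV. Charges are IAO charges and bond orders are Wiberg bond orders in the IAO basis, at B3LYP-D3(BJ)/def2-SVP. Now the charge itself: partner A has given up 0.20 e of charge at the transition state, and partner B has taken up 0.20 e of charge at the transition state. Look at the carbon of partner A and you find C4 with a charge of -0.16 e at the reactant end of the path and C4 with a charge of 0.01 e at the transition state. On partner B you find C7 with a charge of 0.35 e at the reactant end of the path and C7 with a charge of 0.23 e at the transition state.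

Next, the bonds around H4. Take the bond that forms on C7: the path ends with H4-C7 at 1.11 Å at the product end of the path and passes through H4-C7 at 1.34 Å at the transition state. The forecast of 1.40 Å for H4-C7 is 0.06 Å longer than the calculated value and counts as a hit. On the C4 side the path opens with H4-C4 at 1.11 Å at the reactant end of the path and passes through H4-C4 at 1.35 Å at the transition state. The forecast of 1.37 Å for H4-C4 is 0.02 Å longer than the calculated value and counts as a hit.

And the other hydrogen? The saddle point shows O6-H6 at 1.21 Å and H6-O1 at 1.17 Å.

How far have the bonds come, then? Around H4 you read an H4-C7 bond order of 0.46 and an H4-C4 bond order of 0.46. Around H6 you read an H6-O1 bond order of 0.46 and an O6-H6 bond order of 0.41. The two carbon-oxygen bonds stand with a C4-O6 bond order of 1.35 and a C7-O1 bond order of 1.25.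

Measure those against the two ends of the path. H4-C7 stands at 50% of its change in bond order, and H4-C4 stands at 51% of its change in bond order. H6-O1 stands at 55% of its change in bond order, and O6-H6 stands at 55% of its change in bond order. On average the four forming and breaking bonds stand at 53% of their change in bond order, with a synchronicity of 0.97 at the transition state. The blind forecast that the transition state would be central holds: the saddle point is central.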